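What does it take to close this vinyl diazo ester to a ring, `COC(=O)[C:8](/[CH:3]=[CH:1]/c1cccc(F)c1)=[N+:2]=[N-:5]>>COC(=O)[C:8]1=[CH:3][C@@H:1](c2cccc(F)c2)[N:5]=[N:2]1`, and how high is the barrier?

Start with the bonds. C1-N5 forms, and that is the one new bond of the step. C1-C3 and N2-C8 drop to single bonds. C3-C8 rises to a double bond. N2-N5 stands as a double bond in both drawings, and nothing in the step breaks outright.

Now walk along the reactant, so that you can see where those labels sit. C8 is the hub: it carries the ester group, the diazo unit and the vinyl chain. The diazo unit runs from C8 to N2 and on to N5, with a formal positive charge on N2 and a formal negative charge on N5. The vinyl chain runs from C8 to C3, a carbon with one hydrogen, and on to C1, which carries one hydrogen and the fluorophenyl ring. Read as a single chain, that gives C1, C3, C8, N2, N5: five atoms in a row, with C1 at one end and N5 at the other. Join the two ends and a ring of five atoms closes.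

Look at the product to check the bookkeeping. The formal charges are gone. C1 has become a stereocentre, bonded to its hydrogen, the fluorophenyl ring, C3 and N5. C8 keeps the ester group and now sits in the ring between C3 and N2, and C3 keeps its hydrogen. The ring's nitrogen-nitrogen double bond lies between N2 and N5. Between these two structures lies one saddle point, and its height is what you asked about.

No structure was relaxed in a solvent: each number there rests on single points at the gas-phase geometries and is set against the gas phase; energies are electronic, at B3LYP-D3(BJ)/def2-SVP, the barrier counted from the minimum at the reactant end of the path; 0.5 kcal/mol or less counts as about the same. For this ring closure the calculation finds a barrier of 27.9 kcal/mol in the gas phase. With the conductor-like model, acetonitrile lowers the barrier by 0.7 kcal/mol; toluene lowers it by 0.4 kcal/mol: the second counts as about the same as in the gas phase. With SMD, acetonitrile lowers the barrier by 1.3 kcal/mol; toluene lowers it by 0.6 kcal/mol. For acetonitrile SMD leaves the barrier 0.6 kcal/mol below the conductor-like model's, the larger of the two gaps between the models. The charges are IAO charges. The labelled atoms are C1, the carbon bearing the fluorophenyl ring, C3, its neighbour with one hydrogen, C8, the carbon bearing the ester group, and the two nitrogens, N2 on C8 and N5 at the far end of the diazo unit, and at them C1-N5 forms, C1-C3 and N2-C8 drop to single bonds and C3-C8 rises to a double bond. Signs aside, the labelled atoms bear 0.31 e less charge at the transition state than at the reactant end of the path. Of every 100 steps computed alike whose labelled atoms bear over 0.10 e less charge, signs aside, at the transition state, acetonitrile in the conductor-like model lowers the barrier in 31, leaves it about the same in 35 and raises it in 34: this step is one of the 31 with the lower barrier; in SMD acetonitrile lowers this step's barrier.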